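Student: What would somebody guess for this fragmentation from the drawing alone, and how high does the barrier come out?

Tutor: Let us begin where the forecaster began. The forecaster pictured a rearrangement through a small ring that ends in two separate molecules. The starting material is `CN(C(N)=O)C(=O)O`, written with labels as `C[N:9]([C:8](=O)O)[C:7](=O)[NH2:5]`. The methylated nitrogen N9 carries two carbonyl carbons. One is C8, which belongs to the carboxyl group. The other is C7, which also holds the amino nitrogen N5. The products are `C[N:9]=[C:7]=O` and `[NH2:5][C:8](=O)O`. Reading the drawings, C8-N5 forms, N9-C8 breaks, and C7-N5 breaks. The four atoms N9, C8, N5 and C7 close a ring of four at the transition state.

Now the reasoning toward the guesses. The forecaster thought that a ring of this size would give poor overlap for the approach of N5 to C8. It reasoned that the lone pair of N5 should be tied up with the neighbouring carbonyl group, so that N5 would be a weak nucleophile. The forecaster judged that C8 would be a reasonable electrophile without any special activation. The forecaster held that the flow of the lone pair of N9 into the growing cumulated unit should be the main driving force. On the barrier, the forecaster argued that breaking two bonds to nitrogen within one small ring should be costly, and it guessed a value in the range it thought usual for four-centre shifts. On the position of the transition state, the forecaster reasoned that both key bonds should still be partly present there, and it committed to central. For the geometry, it expected the new bond from N5 to C8 to be moderately stretched beyond a normal single bond, and it expected the bond from N9 to C8 to be clearly elongated.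

What does the transition state look like in the calculation? The optimised saddle point has a single imaginary frequency of 327i cm-1, and its ring shows C8-N5 at 1.54 Å and N9-C8 at 1.93 Å and C7-N5 at 1.63 Å at the transition state. For scale, the path starts with N9-C8 at 1.37 Å at the reactant end of the path and C7-N5 at 1.35 Å, and it finishes with C8-N5 at 1.35 Å at the product end of the path. The motion along the imaginary mode can be divided among the three bonds: N9-C8 makes up 72% of the stretching of the three forming and breaking bonds in the imaginary mode, while C7-N5 makes up 20% of the stretching of the three forming and breaking bonds in the imaginary mode.

Lengths are one view; the electronic bookkeeping is another. A word on terms: by bond order is meant the Wiberg bond order in the IAO basis, by charge the IAO charge, at B3LYP-D3(BJ)/def2-SVP. The calculation gives C8-N5 with a bond order of 0.78 at the transition state and N9-C8 with a bond order of 0.37. The fourth side of the ring appears as N9-C7 with a bond order of 1.48. Counted as progress, on average the three forming and breaking bonds stand at 59% of their change in bond order. For the pair of bonds at C8, at the transition state, N9-C8 and C8-N5 are about equally far along. The charges on the two nitrogens can be followed as well. The calculation gives a charge of -0.20 e on N9 at the reactant end of the path and a charge of -0.34 e on N9 at the transition state. For the amino nitrogen it gives a charge of -0.49 e on N5 at the reactant end of the path and a charge of -0.33 e on N5 at the transition state.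

Now your question about the height. The convention comes before any value: energies are given in electronic energy at ωB97M-V/def2-TZVP//B3LYP-D3(BJ)/def2-SVP in the gas phase, unless something else is named, and a barrier is counted from the minimum at the reactant end of the path. The calculation gives a 57.8 kcal/mol barrier in electronic energy above the minimum at the reactant end of the path at ωB97M-V/def2-TZVP//B3LYP-D3(BJ)/def2-SVP in the gas phase. How does the choice of functional bear on that value? The answer from the calculation is that on this one geometry the barrier in electronic energy above the minimum at the reactant end of the path in the gas phase comes to 58.5 kcal/mol at B3LYP-D3(BJ)/def2-SVP, 59.0 kcal/mol at M06-2X/def2-TZVP and 57.8 kcal/mol at ωB97M-V/def2-TZVP. Across the whole step the calculation gives a reaction energy of 15.2 kcal/mol in electronic energy between the minima at the two ends of the path at ωB97M-V/def2-TZVP//B3LYP-D3(BJ)/def2-SVP in the gas phase.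

That leaves the guesses, one at a time. On the new bond: the blind forecast of 1.62 Å for C8-N5 at the transition state came out 0.08 Å too long, which counts as a hit. On the bond that leaves N9: the forecast of 1.90 Å for N9-C8 came out 0.03 Å too short, which counts as a hit. On the place of the saddle point along the path: the blind forecast that the transition state would be central holds: the transition state is central. On the height: the blind forecast of 38.0 kcal/mol for the barrier in electronic energy above the minimum at the reactant end of the path at ωB97M-V/def2-TZVP//B3LYP-D3(BJ)/def2-SVP in the gas phase came out 19.8 kcal/mol too low.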